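Same two starting molecules, four ways to join them. One is `CC/[CH:6]=[N+:5](\C)[CH2-:9]`: nitrogen N5 carries a methyl group and a positive charge, C6 carries the ethyl group, and C9 is a methylene end with a negative charge. The other is `CO/[CH:1]=[CH:2]/C`, an alkene with the methoxy group on C1 and the methyl group on C2. Each carbon end of the one has to find a carbon of the other, and either way the product carries a ring of five atoms.

Path 2 is drawn as `CC/[CH:6]=[N+:5](\C)[CH2-:9].CO/[CH:1]=[CH:2]/C>>CC[C@@H:6]1[N:5](C)[CH2:9][C@H:1](OC)[C@H:2]1C`. There C6-C2 and C9-C1 form, C6-N5 drops to a single bond and C2-C1 drops to a single bond. Path 1 makes the same two new bonds. Paths 3 and 4 pair the atoms the other way round: C6-C1 and C9-C2 form. Within each pairing the two paths go by different names: path 2 and path 4 are exo, path 1 and path 3 are endo, with the methyl group on the alkene as the reference. They end in four different products: `CC[C@H]1[C@H](C)[C@@H](OC)CN1C` from path 2, `CC[C@@H]1[C@@H](OC)[C@H](C)CN1C` from path 3, `CC[C@@H]1[C@H](OC)[C@@H](C)CN1C` from path 4 and `CC[C@@H]1[C@H](C)[C@@H](OC)CN1C` from path 1.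

A chemist planning this wants three answers. Does the pairing of the atoms change the barrier? Does the exo or endo name change it? Do the two new bonds grow evenly on each path?

The bond orders are of Wiberg's kind, in the IAO basis, at B3LYP-D3(BJ)/def2-SVP. Take path 2 to begin with. Its optimised saddle point has C6-C2 at 2.43 Å and C9-C1 at 2.51 Å at the transition state of path 2, with a synchronicity of 0.99 at the transition state of path 2. The two forming bonds have made 23% of their change in bond order on average at the transition state of path 2, and C9-C1 and C6-C2 are about equally far along at the transition state of path 2. A word on the energies: what follows is electronic energy at ωB97M-V/def2-TZVP on geometries from B3LYP-D3(BJ)/def2-SVP in the gas phase, with each barrier counted from the separated molecules, wherever nothing else is named. The calculation gives path 2 a -0.4 kcal/mol barrier in electronic energy above the separated molecules at ωB97M-V/def2-TZVP//B3LYP-D3(BJ)/def2-SVP in the gas phase on path 2.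

Path 3 joins C6 to C1 and goes by the name endo. Its saddle point shows C6-C1 at 2.41 Å and C9-C2 at 2.43 Å at the transition state of path 3, with a synchronicity of 0.98 at the transition state of path 3. The two forming bonds have made 28% of their change in bond order on average at the transition state of path 3, and C9-C2 and C6-C1 are about equally far along at the transition state of path 3. Path 3 comes to a 2.4 kcal/mol barrier in electronic energy above the separated molecules at ωB97M-V/def2-TZVP//B3LYP-D3(BJ)/def2-SVP in the gas phase on path 3.

Path 4 makes the same bonds as path 3 under the name exo. Here the structure has C6-C1 at 2.46 Å and C9-C2 at 2.51 Å at the transition state of path 4, with a synchronicity of 0.99 at the transition state of path 4. The two forming bonds have made 23% of their change in bond order on average at the transition state of path 4, and C9-C2 and C6-C1 are about equally far along at the transition state of path 4. Path 4 has a 0.3 kcal/mol barrier in electronic energy above the separated molecules at ωB97M-V/def2-TZVP//B3LYP-D3(BJ)/def2-SVP in the gas phase on path 4.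

Path 1 returns to the bonds of path 2 under the name endo. Its saddle point has C6-C2 at 2.41 Å and C9-C1 at 2.53 Å at the transition state of path 1, with a synchronicity of 0.96 at the transition state of path 1. The two forming bonds have made 23% of their change in bond order on average at the transition state of path 1, and C6-C2 and C9-C1 are about equally far along at the transition state of path 1. Path 1 shows a 0.8 kcal/mol barrier in electronic energy above the separated molecules at ωB97M-V/def2-TZVP//B3LYP-D3(BJ)/def2-SVP in the gas phase on path 1.

Now the two exo paths, one from each pairing, side by side. The barrier in electronic energy above the separated molecules at ωB97M-V/def2-TZVP//B3LYP-D3(BJ)/def2-SVP in the gas phase of path 4 and that of path 2 lie 0.7 kcal/mol apart, which counts as about the same. Path 2 and path 4 lie too close to name a winner. Next, the two paths that make the bonds of path 2 and differ in name: from path 1 to path 2 the barrier in electronic energy above the separated molecules at ωB97M-V/def2-TZVP//B3LYP-D3(BJ)/def2-SVP in the gas phase goes down by 1.2 kcal/mol, from 0.8 kcal/mol to -0.4 kcal/mol. With the bonds of path 3, the barrier in electronic energy above the separated molecules at ωB97M-V/def2-TZVP//B3LYP-D3(BJ)/def2-SVP in the gas phase on path 3, 2.4 kcal/mol, is higher than that on path 4, 0.3 kcal/mol. Across the series the calculation shows a range of 2.8 kcal/mol between the lowest and the highest value of the barrier in electronic energy above the separated molecules at ωB97M-V/def2-TZVP//B3LYP-D3(BJ)/def2-SVP in the gas phase in the series. As for where the saddle points stand along the way, the transition state is early in all four paths.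

Now the products again. Path 2 has a reaction energy on path 2 of -73.8 kcal/mol in electronic energy between the separate, relaxed molecules of the two sides at ωB97M-V/def2-TZVP//B3LYP-D3(BJ)/def2-SVP in the gas phase. Path 3 has a reaction energy on path 3 of -76.4 kcal/mol in electronic energy between the separate, relaxed molecules of the two sides at ωB97M-V/def2-TZVP//B3LYP-D3(BJ)/def2-SVP in the gas phase. Path 4 has a reaction energy on path 4 of -74.4 kcal/mol in electronic energy between the separate, relaxed molecules of the two sides at ωB97M-V/def2-TZVP//B3LYP-D3(BJ)/def2-SVP in the gas phase. Path 1 has a reaction energy on path 1 of -75.1 kcal/mol in electronic energy between the separate, relaxed molecules of the two sides at ωB97M-V/def2-TZVP//B3LYP-D3(BJ)/def2-SVP in the gas phase. Does the reaction energy go along with the barrier here?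

Among the four paths, in every pair that differs in both, the lower barrier in electronic energy above the separated molecules at ωB97M-V/def2-TZVP//B3LYP-D3(BJ)/def2-SVP in the gas phase goes with the higher reaction energy between the separate, relaxed molecules of the two sides.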